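How high is the barrier for this step, `O(C)[C@@]([NH+:9]1CCCC1)([O-:8])CC(C)(C)C1=CC(c2c(C1=O)cccc2)=O.c1cc[nH:7][c:5](c1)=[O:4]>>[C@@]([OH:8])([N:9]1CCCC1)(CC(C)(C)C1C(=O)c2c(cccc2)C(C=1)=O)OC.[OH:4][c:5]1[n:7]cccc1`, and what does its transition state look like?

The forecaster thought of the pyridone as a shuttle with two working ends. I will retell its reasoning and then set the calculation beside it. It reasoned that the ring nitrogen N7 would hand H7 to the alkoxide oxygen O8. It reasoned that the carbonyl oxygen O4 would take H9 from the protonated nitrogen N9. The forecaster assumed that no heavy-atom bond would form or break, so only small motions should be needed.

The forecaster argued that a charge-separated adduct in the gas phase would be very high in energy. It concluded that neutralising the adduct should release a great deal of energy, even after paying for the change of the pyridone into its hydroxy tautomer. It judged the alkoxide to be a very strong base, so H7 should move first and with almost no resistance. The transfer of H9 from N9 to O4 would then be the remaining hurdle, and it should define the transition state.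

The forecaster reasoned that a strongly downhill step should have a transition state that is early for H9. It expected N9-H9 to be stretched only moderately, and it expected the forming H9-O4 contact to remain longer than that. The forecaster also reasoned that losing zero-point energy in the proton modes should bring the free-energy barrier below the electronic cost.

Now let us read the drawing ourselves. In kind, the step is a proton relay through 2-pyridone that turns a zwitterionic tetrahedral adduct into the neutral form. In the reactant, O8 carries a formal negative charge. N9, a member of the five-membered pyrrolidine ring, carries a formal positive charge and H9, and N7 of the pyridone carries H7. Two bonds form, O8-H7 and H9-O4, and two break, N9-H9 and N7-H7. In the products O8 bears the former H7, and O4 bears the former H9 in `n1c(cccc1)O`.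

Before any number, we should be clear about what kind of numbers these are. A neural network potential named OrbMol v2 supplied the energies and structures. Gas-phase free energy (298 K and 1 atm, low modes after Grimme) is meant, measured from the path's first minimum; in that minimum the molecules form a single complex.

You asked about the height, so we begin there. The climb comes out as a 1.0 kcal/mol barrier. The blind forecast of 2.5 kcal/mol for the barrier lies 1.5 kcal/mol over the calculated value. For the whole step, the calculation yields a reaction energy of -0.7 kcal/mol between the minima at either end, the products lying together as one complex. At this level and between these minima, the step releases less energy than the forecaster expected. The barrier is counted from a single conformer and arrangement of the partners, and a lower one is not ruled out.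

Your second question concerns the geometry, and here we set the pictures side by side. In the reactant the optimised structure has N7-H7 at 1.05 Å at the path's reactant end and N9-H9 at 1.04 Å at the reactant end of the path. In the product it has O8-H7 at 0.99 Å at the path's end and H9-O4 at 1.01 Å at the path's product end.

Take H7, which stands between N7 and O8. At the saddle point the calculation places it with N7-H7 at 1.34 Å at the saddle point and O8-H7 at 1.15 Å at the saddle point. GFN2-xTB supplied the bond orders, of Wiberg's kind. For this proton they come to a bond order of 0.36 for N7-H7 at the transition state and a bond order of 0.50 for O8-H7. The pyridone's ring bond to its oxygen shows a bond order of 1.39 for O4-C5. For H9 the same scheme gives a bond order of 0.72 for N9-H9 and a bond order of 0.17 for H9-O4.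

That leaves the lengths around H9. On its nitrogen side, the transition state has N9-H9 at 1.09 Å at the saddle point. The forecast of 1.19 Å for N9-H9 is 0.10 Å longer than the calculated value. On its oxygen side stands H9-O4 at 1.52 Å in the transition state. The guess of 1.38 Å for H9-O4 is 0.14 Å shorter than the calculated value. The guess that the transfer of H9 would define the transition state did not hold, since H7 is in mid-transfer there while H9 is still on N9. The potential imitates ωB97M-V in def2-TZVPD. The energy of the saddle point was lowered by three tenths of a kcal/mol, to match DFT on steps of this kind.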